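Which bonds change when these two molecules join, and where along the path does the transition state lie?

Let us take it slowly and begin with the drawing: `C/[CH:1]=[N+:3](/C)[O-:9].CC(C)OC[C:7]#[CH:5]>>CC(C)OC[C:7]1=[CH:5][O:9][N:3](C)[C@H:1]1C`. In the left-hand partner, C1 carries a methyl group and one hydrogen and is double-bonded to N3. N3 holds the formal positive charge and carries a second methyl group and O9, which holds the formal negative charge. In the other partner, C5 is the terminal carbon of the triple bond and keeps a hydrogen. Its neighbour C7 carries a methylene group, and that group leads through an ether oxygen to an isopropyl group. The step drawn here, read from left to right, is a 1,3-dipolar cycloaddition of a nitrone to an alkyne.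

Now read the right-hand side. C1 is joined to C7 and O9 is joined to C5, so a five-membered ring closes through C1, N3, O9, C5 and C7. Two bonds form: C1-C7 and O9-C5. C1-N3 drops to a single bond, and C7-C5 stands as a double bond in the ring. The ring places C7, with its ether side chain, next to C1, with its methyl group. C5, with its hydrogen, sits next to O9, and N3 keeps its methyl group.

That is all the drawing can tell us, so we turn to the calculation. Two conventions come with it. What follows is electronic energy at B3LYP-D3(BJ)/def2-SVP in the gas phase, with each barrier counted from the complex of the two partners, wherever nothing else is named. Also, by bond order is meant the Wiberg bond order in the IAO basis.

Look at the two atom pairs that are going to bond, C1 with C7 and O9 with C5. 26% of the way along the stretch of the path in which the bonds change, the electronic energy at B3LYP-D3(BJ)/def2-SVP in the gas phase lies 13.5 kcal/mol above the complex of the two partners; C1-C7 measures 2.39 Å (bond order 0.17), O9-C5 measures 2.23 Å (0.19).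

Where does the transition state lie? The transition state lies at 40% of the stretch of the path in which the bonds change.

How high is the path at that point? The climb comes out as a barrier of 15.7 kcal/mol at B3LYP-D3(BJ)/def2-SVP in the gas phase, in electronic energy, above the complex of the two partners. Right beside it stands a barrier of 19.1 kcal/mol at ωB97M-V/def2-TZVP//B3LYP-D3(BJ)/def2-SVP in the gas phase, in electronic energy, above the complex of the two partners.

How far have the two new bonds come at the transition state? The two forming bonds have made 31% of their change in bond order at the transition state, on average: by that measure (under 40% early, over 60% late) it is early; where it lies on the way, in per cent of the stretch, is another measure. Along the path the bonds change in one stage.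

Past the top, turn again to C1-C7 and O9-C5. 99% of the way along the stretch of the path in which the bonds change, the electronic energy at B3LYP-D3(BJ)/def2-SVP in the gas phase lies 33.0 kcal/mol below the complex of the two partners; C1-C7 measures 1.56 Å (bond order 0.94), O9-C5 measures 1.45 Å (1.00). The point at 99% of that stretch is not the path's end: its energy stands 9.0 kcal/mol above the minimum at the product end of the path. The whole step has a reaction energy of -42.0 kcal/mol at B3LYP-D3(BJ)/def2-SVP in the gas phase, in electronic energy, between the minima at the two ends of the path.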